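`CC(=O)[C:3]#[N+:8][N-:6]C.Br[C:7]#[CH:9]`

An acetyl group sits on C3 and a methyl group on N6 of the nitrile imine, and a bromine atom sits on C7 and a hydrogen atom on C9 of the alkyne: `CC(=O)[C:3]#[N+:8][N-:6]C.Br[C:7]#[CH:9]>>CC(=O)[c:3]1[n:8][n:6](C)[cH:9][c:7]1Br`. As drawn, from left to right, this step is a 1,3-dipolar cycloaddition of a nitrile imine to an alkyne.

The nitrile imine is built on the open chain C3, N8, N6. C3 is joined to N8 by a triple bond, and N8 to N6 by a single bond. N8 carries a formal positive charge and N6 a formal negative charge. C3 bears no hydrogen: its only other neighbour is the carbonyl carbon of the acetyl group, so a carbonyl group stands directly next to this reacting carbon. The only other neighbour of N6 is the methyl carbon. C3 and N6, the two ends of the chain, are the atoms that take up new bonds; N8 bears no substituent and takes up none.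

In the alkyne, C7 and C9 are joined by a triple bond. Bromine is bonded directly to C7 and hydrogen to C9, so the two ends of the triple bond differ in what they bear.

Two bonds form in this step: C3-C7 and N6-C9. This pairing joins the acetyl-bearing carbon to the bromine-bearing carbon, and the methyl-bearing nitrogen to the hydrogen-bearing carbon. No bond breaks and no atom leaves: every atom of the two reactants is present in the product. C3-N8 and C7-C9 are each drawn as a triple bond in the reactants and as a ring bond in the product.

The product is a pyrazole, a new five-membered ring with its two nitrogens adjacent and no formal charges, in which C3 bears the acetyl group, C7 the bromine, C9 the hydrogen and N6 the methyl group.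

Counted from the separated molecules; in this class two molecules meet at the saddle point; all at B3LYP-D3(BJ)/def2-SVP, geometries and harmonic frequencies too, as ideal gases at 298.15 K and 1 atm each. From electronic to Gibbs free energy a barrier adds three changes: zero-point energy, thermal enthalpy, and entropy times minus the temperature. 6.2 kcal/mol in electronic energy, 18.2 kcal/mol in free energy: a correction of +12.0 kcal/mol. The entropy term alone comes to +11.9 kcal/mol: at the saddle point two molecules move as one unit, and free motion has turned into vibration. 108 reactions of the class are counted: their median correction is +12.3 kcal/mol, and four of five run from +11.3 kcal/mol to +13.9 kcal/mol; here it lies inside that range. What to try on a further reaction of the class: add 12.3 kcal/mol, allow a margin of 1.6 kcal/mol; at least four cases in five stayed inside that. Here: 6.2 kcal/mol plus 12.3 kcal/mol makes 18.5 kcal/mol, against 18.2 kcal/mol computed: 0.3 kcal/mol apart, inside the margin.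

How often such an estimate holds was counted on some computed cases of the class; for further cases it may hold less often.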